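How high is the barrier when this diazo compound meets this imine, and how much room should I leave on a next step of the same kind?

Look first at which groups sit on or next to the reacting atoms in the drawing: `CC(=O)[CH:3]=[N+:1]=[N-:7].C/[N:2]=[CH:8]/CCC#N>>CC(=O)[C@@H:3]1[N:1]=[N:7][N:2](C)[C@@H:8]1CCC#N`. The step drawn here, read from left to right, is a 1,3-dipolar cycloaddition of a diazo compound to an imine.

Take the diazo compound, `CC(=O)[CH:3]=[N+:1]=[N-:7]`. Its chain runs C3, N1, N7. C3 carries one hydrogen and an acetyl group, whose carbonyl carbon is bonded directly to C3. N1, in the middle of the chain, bears the formal positive charge. N7, at the end, bears the formal negative charge and has no substituent.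

Now the imine, `C/[N:2]=[CH:8]/CCC#N`. Its double bond joins N2 to C8. N2 carries a methyl group. C8 carries one hydrogen and a chain of two methylene groups that ends in a cyano group. The cyano group and the carbonyl group each stand outside the list of bonds that change.

Which ends meet? The labels tell you. C3-C8 forms, joining the carbon of the diazo compound to the carbon of the imine. N7-N2 forms, joining the end nitrogen of the diazo group to the imine nitrogen. C3-N1 drops to a single bond, and C8-N2 drops to a single bond.

The product, `CC(=O)[C@@H:3]1[N:1]=[N:7][N:2](C)[C@@H:8]1CCC#N`, holds a new five-membered ring with three nitrogen atoms in a row. N1 and N7 are doubly bonded and carry no formal charge, N2 has three single bonds, and C3 and C8 are ring carbons with a defined configuration as drawn.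

Electronic energies in the gas phase, barriers from the separated molecules; both levels on geometries from B3LYP-D3(BJ)/def2-SVP. 21.3 kcal/mol at B3LYP-D3(BJ)/def2-SVP, 24.4 kcal/mol at B3LYP-D3(BJ)/def2-TZVP: this step's barrier moves by +3.1 kcal/mol between the two. The class's own record, 54 steps computed alike: a median move of +3.3 kcal/mol, eight of ten from +2.3 kcal/mol to +4.9 kcal/mol: this step lies inside that span. What to allow for on a next step of this class computed alike: 1.6 kcal/mol around the barrier at B3LYP-D3(BJ)/def2-SVP with the class's median added, as in eight of ten or more of these steps. For this step the sum is 24.6 kcal/mol and the barrier at B3LYP-D3(BJ)/def2-TZVP 24.4 kcal/mol: 0.2 kcal/mol apart, within the allowance; taken as it is, the barrier at B3LYP-D3(BJ)/def2-SVP misses that at B3LYP-D3(BJ)/def2-TZVP by 3.1 kcal/mol; this step is itself among the 54 steps counted.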